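`CC(C)/[CH:1]=[S+:3]/[O-:6].C/[CH:8]=[CH:7]\OC(F)(F)F`

C1-C8 and O6-C7 are the two bonds I have to make in `CC(C)/[CH:1]=[S+:3]/[O-:6].C/[CH:8]=[CH:7]\OC(F)(F)F>>CC(C)[C@H:1]1[S:3][O:6][C@H:7](OC(F)(F)F)[C@@H:8]1C`. C1-S3 drops to a single bond. C8-C7 drops to a single bond. Now I read the partners. The sulfine has the isopropyl group on C1, and C1 is double-bonded to S3. S3 holds O6. S3 carries the formal positive charge and O6 the formal negative one. The alkene has a methyl group on C8 and the trifluoromethoxy group on C7. C1 joins C8 and O6 joins C7, so a ring closes. I walk around it in the product: C1, S3, O6, C7, C8. That makes five atoms. As drawn, from left to right, this step is a 1,3-dipolar cycloaddition of a sulfine (a thiocarbonyl oxide) to an alkene.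

Now I fix the structures. The saddle point and the minima on both sides were optimised at B3LYP-D3(BJ)/def2-SVP, in gas phase. The saddle point is exo, and its reacting atoms form a ring of five atoms. Every other level here is a single point on those structures. That leaves me three questions. How high is the barrier? How far apart do the levels put it? What does the reaction energy come to at each level? What follows is electronic energy at B3LYP-D3(BJ)/def2-SVP in the gas phase wherever nothing else is named, with each barrier counted from the separated molecules.

I start with the shifts. I take the level that differs from the geometry's own in the basis set alone. Set against B3LYP-D3(BJ)/def2-SVP, B3LYP-D3(BJ)/6-31G(d)//B3LYP-D3(BJ)/def2-SVP moves the barrier, counted from the separated molecules, by 0.7 kcal/mol, which counts as about the same, both in electronic energy in the gas phase. Next comes the level with another functional and another basis set. Set against B3LYP-D3(BJ)/def2-SVP, M06-2X/6-311+G(d,p)//B3LYP-D3(BJ)/def2-SVP raises the barrier, counted from the separated molecules, by 5.3 kcal/mol, both in electronic energy in the gas phase.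

Now I write down the barrier itself, opening with the geometry's own level and keeping the same order behind it. This step has a barrier in electronic energy above the separated molecules at B3LYP-D3(BJ)/def2-SVP in the gas phase that comes to 9.3 kcal/mol. Beside that I note a barrier in electronic energy above the separated molecules at B3LYP-D3(BJ)/6-31G(d)//B3LYP-D3(BJ)/def2-SVP in the gas phase that comes to 10.0 kcal/mol. My third entry is a barrier in electronic energy above the separated molecules at M06-2X/6-311+G(d,p)//B3LYP-D3(BJ)/def2-SVP in the gas phase that comes to 14.6 kcal/mol.

That leaves the two ends of the step, and I keep the order of levels. The calculation has a -50.2 kcal/mol reaction energy in electronic energy between the separate, relaxed molecules of the two sides at B3LYP-D3(BJ)/def2-SVP in the gas phase. I set down a -48.7 kcal/mol reaction energy in electronic energy between the separate, relaxed molecules of the two sides at B3LYP-D3(BJ)/6-31G(d)//B3LYP-D3(BJ)/def2-SVP in the gas phase. I finish with a -52.9 kcal/mol reaction energy in electronic energy between the separate, relaxed molecules of the two sides at M06-2X/6-311+G(d,p)//B3LYP-D3(BJ)/def2-SVP in the gas phase. Outside that comparison, ωB97M-V/def2-TZVP, which benchmarks usually find more accurate, gives this step a barrier of 21.0 kcal/mol and a reaction energy of -41.0 kcal/mol on the same geometries.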